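What happens, bond by bond, along the path of the reaction `O=[C:7]=[C:9](OC(F)(F)F)/[CH:4]=[CH:3]\[CH:5]=[CH2:8]>>O=[C:7]1[CH2:8][CH:5]=[CH:3][CH:4]=[C:9]1OC(F)(F)F`?

As drawn, from left to right, this step is a six-electron ring closure of a dienylketene to a cyclohexa-2,4-dienone.

The answer starts at the reactant end, `O=[C:7]=[C:9](OC(F)(F)F)/[CH:4]=[CH:3]\[CH:5]=[CH2:8]`. This is an open chain of six carbon atoms, read in the order C7, C9, C4, C3, C5, C8. C7 is double-bonded to its oxygen atom and also to C9. C9 carries the trifluoromethoxy group and is joined to C4 by a single bond. C4 and C3 share a double bond, C3 and C5 a single bond, and C5 and C8 a double bond. C8 is a methylene end, and C7 and C8 stand at the two ends of the chain with no bond between them.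

The product is `O=[C:7]1[CH2:8][CH:5]=[CH:3][CH:4]=[C:9]1OC(F)(F)F`. It holds a six-membered ring. In it C7 keeps its oxygen atom as a carbonyl group, C9 keeps the trifluoromethoxy group, and C8 carries two hydrogen atoms, as it did in the chain.

Reading the two structures against each other gives the list of bonds. C7-C8 forms as the one new bond. C7-C9 drops to a single bond, C4-C3 drops to a single bond, and C5-C8 drops to a single bond. C9-C4 rises to a double bond, and C3-C5 rises to a double bond. No bond breaks.

Three questions stay open: how high the climb is, where the transition state lies on the path, and in how many stages the bonds change. Unless something else is named, an energy here is an electronic energy at B3LYP-D3(BJ)/def2-SVP in the gas phase, and a barrier is counted from the minimum at the reactant end of the path. By bond order is meant the Wiberg bond order in the IAO basis.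

The atoms to look at are C7 and C8, the two ends of the new bond: at 25% of the stretch of the path in which the bonds change the electronic energy at B3LYP-D3(BJ)/def2-SVP in the gas phase is 2.3 kcal/mol above the minimum at the reactant end of the path, with C7-C8 at 2.40 Å (bond order 0.18).

Where does the transition state lie? The transition state comes at 29% of the stretch of the path in which the bonds change.

How high is the climb to it? The calculation gives a barrier in electronic energy above the minimum at the reactant end of the path at B3LYP-D3(BJ)/def2-SVP in the gas phase that comes to 2.4 kcal/mol. Beside it stands a barrier in electronic energy above the minimum at the reactant end of the path at ωB97M-V/def2-TZVP//B3LYP-D3(BJ)/def2-SVP in the gas phase that comes to 4.9 kcal/mol.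

Is this transition state early or late? Judged by how far the bond changes have come, the transition state is early.

In how many stages do the bonds change? Along the path the bonds change in one stage.

Where along the stretch does C7-C8 reach the middle of its change? C7-C8 is half changed at 54% of the stretch of the path in which the bonds change.

C7 and C8 are again the atoms to look at: at 76% of the stretch of the path in which the bonds change the electronic energy at B3LYP-D3(BJ)/def2-SVP in the gas phase is 15.6 kcal/mol below the minimum at the reactant end of the path, with C7-C8 at 1.84 Å (bond order 0.77).

The point at 76% of that stretch is not the path's end: its energy stands 22.5 kcal/mol above the minimum at the product end of the path. The step as a whole carries a reaction energy in electronic energy between the minima at the two ends of the path at B3LYP-D3(BJ)/def2-SVP in the gas phase that comes to -38.1 kcal/mol.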